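Which bonds have to be made and broken in `C[N:9]1[C:10](=[O:4])[C:8](=[O:6])[CH:1]=[C:5]1c1cccnc1>>C/[N:9]=[C:5](\c1cccnc1)[CH:1]=[C:8]=[O:6].[C-:10]#[O+:4]`?

The step drawn here, read from left to right, is a loss of carbon monoxide from a pyrrole-2,3-dione to an imidoylketene.

N9-C10 and C10-C8 break, and no new bond forms between atoms that are apart in the reactant. The atoms C10 and O4 leave as `[C-]#[O+]`, and the remaining atoms make up `C/N=C(/C=C=O)c1cccnc1`.

What stands at the reacting atoms in `C[N:9]1[C:10](=[O:4])[C:8](=[O:6])[CH:1]=[C:5]1c1cccnc1`? The reactant has a five-membered ring of N9, C10, C8, C1 and C5. N9 bears a methyl group, C10 bears O4 and C8 bears O6 as carbonyl oxygens, C1 bears one hydrogen, and C5 bears a pyridine ring, joined through the carbon meta to the pyridine nitrogen.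

How do the remaining bonds change as drawn? N9-C5 rises to a double bond and C1-C5 drops to a single bond. C8-C1 rises to a double bond, which gives C8 two double bonds, to C1 and to O6, in the open chain. C10-O4 rises to a triple bond, and the drawing puts a formal negative charge on C10 and a formal positive charge on O4.

The geometries are those optimised in the gas phase, and a solvent model enters by single-point energies on them; all barriers rest on electronic energies from B3LYP-D3(BJ)/def2-SVP; as its zero a barrier has the reactant at its lowest located minimum.

In the gas phase this step's barrier is 45.0 kcal/mol; in a conductor-like polarizable continuum model of toluene it is 47.9 kcal/mol, and the shift is +2.9 kcal/mol.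

Across the 245 steps counted in this class, a median shift of +2.8 kcal/mol is found, and a span of +2.1 kcal/mol to +3.2 kcal/mol for eight of ten; this step, itself counted, lies within that span.

With a further step of the class in view, the barrier in the gas phase plus 2.8 kcal/mol serves as the estimate of the one in the conductor-like model of toluene; the margin on that is 0.7 kcal/mol, the span's greatest distance from the median; no error of a continuum model is in that margin, only the spread of the shift.

Taking this step as the case, 45.0 kcal/mol plus 2.8 kcal/mol is 47.8 kcal/mol; the calculation in the conductor-like model of toluene gives 47.9 kcal/mol; the two lie 0.1 kcal/mol apart, inside the margin; had nothing been added, 2.9 kcal/mol would lie between the two.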